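Start with what you can read straight off the drawing: `CC(C)/[CH:1]=[S+:9]/[O-:3].CC(C)C[C:2]#[CH:8]>>CC(C)C[C:2]1=[CH:8][C@@H:1](C(C)C)[S:9][O:3]1`. What sits on the reacting atoms? On the left you have C1, which bears an isopropyl group and one hydrogen and is double-bonded to S9. S9 carries the formal positive charge and is joined to O3, which carries the formal negative charge. In the other molecule, C2 bears an isobutyl group, C8 bears only its hydrogen, and a triple bond joins the two. Partner A is `CC(C)/[CH:1]=[S+:9]/[O-:3]`, which bears C1, O3 and S9, and partner B is `[CH:8]#[C:2]CC(C)C`, which bears C2 and C8. The step drawn here, read from left to right, is a 1,3-dipolar cycloaddition of a sulfine (a thiocarbonyl oxide) to an alkyne.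

What has to change? You need two new bonds: C1-C8 forms and O3-C2 forms. C1-S9 drops to a single bond, and C8-C2 drops to a double bond. The product is a ring of five atoms, with the isopropyl group on C1 and the isobutyl group on C2.

What would you guess from these structures alone? Here the forecaster argued from the drawings. The forecaster reasoned that C1 would carry the larger frontier orbital lobe on partner A. It reasoned that O3 would be the weaker partner in orbital overlap and would have to reach the substituted carbon C2. The forecaster concluded that C1-C8 would be further along than O3-C2 at the transition state. It expected O3-C2 to be noticeably longer than C1-C8, and it guessed a length for each. For the barrier, the forecaster judged a terminal alkyl alkyne to be a poor partner. The alkyne should lose its linearity on approach. Two fragments merging into one should cost entropy. The forecaster judged sulfines to be moderately reactive and guessed a figure for the barrier.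

Now go to the saddle point itself. The optimised structure has a single imaginary frequency of 406i cm-1, and there you find C1-C8 at 2.13 Å and O3-C2 at 2.31 Å at the transition state. On the carbon-carbon contact, the forecast of 2.18 Å for C1-C8 came out 0.05 Å too long, which counts as a hit. The forecast of 2.32 Å for O3-C2 came out 0.01 Å too long, which counts as a hit.

Next comes a second measure of the same two contacts. By bond order is meant the Wiberg bond order in the IAO basis, by charge the IAO charge, at B3LYP-D3(BJ)/def2-SVP. For the two forming bonds you find C1-C8 with a bond order of 0.38 at the transition state and O3-C2 with a bond order of 0.24. Of the multiple bonds of the drawing, the calculation has C1-S9 with a bond order of 1.32 and C8-C2 with a bond order of 2.48. How far has each forming bond travelled from start to finish? C1-C8 has made 38% of its change in bond order, and O3-C2 has made 23% of its change in bond order. On average the two forming bonds stand at 30% of their change in bond order, and the saddle point is early. The pair shows a synchronicity of 0.75 at the transition state. Concerning the balance of the two forming bonds, the blind forecast that C1-C8 would be further along than O3-C2 at the transition state has the numbers leaning in its favour: they put C1-C8 ahead, though not by enough on every measure for a firm call.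

Which frontier orbitals face each other across the two partners? The gap from the HOMO of partner B to the LUMO of partner A at B3LYP-D3(BJ)/def2-SVP, 5.3 eV, is smaller than the gap from the HOMO of partner A to the LUMO of partner B at B3LYP-D3(BJ)/def2-SVP, 7.6 eV.

Now, how high is the climb? Energies are given in free energy (low modes after Grimme, 1 atm) at M06-2X/def2-TZVP//B3LYP-D3(BJ)/def2-SVP in the gas phase, unless something else is named, and a barrier is counted from the complex of the two partners. The path runs in one stage. The calculation puts the step at a barrier of 26.7 kcal/mol in free energy (low modes after Grimme, 1 atm) above the complex of the two partners at M06-2X/def2-TZVP//B3LYP-D3(BJ)/def2-SVP in the gas phase. The blind forecast of 28.0 kcal/mol for the barrier in free energy (low modes after Grimme, 1 atm) above the complex of the two partners at M06-2X/def2-TZVP//B3LYP-D3(BJ)/def2-SVP in the gas phase came out 1.3 kcal/mol too high, which counts as a hit. And where does the step end? The ring closes with a -40.9 kcal/mol reaction energy in free energy (low modes after Grimme, 1 atm) between the minima at the two ends of the path at M06-2X/def2-TZVP//B3LYP-D3(BJ)/def2-SVP in the gas phase.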